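The hydrogen member: `O=[C:5]1[CH2:1][CH:8]=[CH:3][CH2:6][O:4]1>>O=[C:5]=[O:4].[CH2:1]=[CH:8][CH:3]=[CH2:6]`. The 4-methoxyphenyl member: `COc1ccc([C:8]2=[CH:3][CH2:6][O:4][C:5](=O)[CH2:1]2)cc1>>COc1ccc([C:8]([CH:3]=[CH2:6])=[CH2:1])cc1.O=[C:5]=[O:4]`. Taken from left to right as drawn, the one reaction is a retro-hetero-Diels-Alder loss of carbon dioxide from a 3,6-dihydro-2-pyranone to a diene and so is the other.

Common to both members is the reacting core: a six-membered ring of C1, C8, C3, C6, O4 and C5, with C5 a carbonyl carbon and a double bond between C8 and C3. That ring is the whole left-hand side apart from the group on C8, one molecule in each case. The right-hand side is two separate molecules: carbon dioxide, made of C5, O4 and the carbonyl oxygen, and an open diene with the chain C1, C8, C3, C6. The ring comes apart at two places: C1-C5 breaks and C6-O4 breaks. No new pair of atoms ends up bonded; what the right-hand side has instead is new double bonds. C1-C8 rises to a double bond, C3-C6 rises to a double bond, and O4-C5 rises to a double bond, while C8-C3 drops to a single bond.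

The one changed group stands on C8. In the hydrogen member, C8 carries a hydrogen atom; in the 4-methoxyphenyl member, it carries a 4-methoxyphenyl group. On the left-hand side that group sits on a ring carbon of the double bond; on the right-hand side it sits on an inner carbon of the diene. Either way it is attached directly to an atom whose bonds change. The methoxy group stands further off, para to the bond that joins the benzene ring to C8.

The reaction energies compared are electronic ones, for the gas phase; one definition serves both members: right-hand side less left-hand side, taken between the separate, relaxed molecules of the two sides; the four numbers rest on the structures optimised at B3LYP-D3(BJ)/def2-SVP; lower means further towards the negative; at 1.0 kcal/mol or less apart, two reaction energies are too close to call.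

For the reaction energy at B3LYP-D3(BJ)/def2-SVP the calculation returns 1.4 kcal/mol for the hydrogen member and 4.6 kcal/mol for the 4-methoxyphenyl member; the two differ by 3.2 kcal/mol, with the hydrogen member the lower.

The hydrogen member has a reaction energy of 1.0 kcal/mol at ωB97M-V/def2-TZVP, the 4-methoxyphenyl member one of 3.1 kcal/mol, so that the hydrogen member lies 2.1 kcal/mol lower.

On paper, the 4-methoxyphenyl member's reaction forwards and the hydrogen member's backwards add up to an exchange, whose energy is the 4-methoxyphenyl member's reaction energy less the hydrogen member's.

Between B3LYP-D3(BJ)/def2-SVP and ωB97M-V/def2-TZVP the shifts in reaction energy are -0.4 kcal/mol for the hydrogen member, -1.5 kcal/mol for the 4-methoxyphenyl member; the difference between the two changes by 1.1 kcal/mol, from +3.2 kcal/mol to +2.1 kcal/mol.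

For 387 pairs from 306 reactions of the class, a reaction energy shifts by 1.3 kcal/mol in the median, a difference by 0.4 kcal/mol (sizes only); eight in ten differences change by 1.2 kcal/mol at most; ranking is possible at B3LYP-D3(BJ)/def2-SVP for 285 pairs: at ωB97M-V/def2-TZVP the ranking comes out the same in 254, opposite in none, too close to call in 31; this pair is part of that count.

In the case of one more pair from this class, estimate the difference at ωB97M-V/def2-TZVP by the one at B3LYP-D3(BJ)/def2-SVP; eight times out of ten the two lie within 1.2 kcal/mol; the ranking is kept in 254 of 285 ranked pairs; one reaction energy alone shifts by 1.3 kcal/mol in the median, at least double the 0.4 kcal/mol of a difference; agreement between the two settings is counted; the accuracy of either level is a separate matter.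

Carried over unchanged, this pair's difference would be off by 1.1 kcal/mol, within the 1.2 kcal/mol allowed; the ranking is the same both times: the hydrogen member lies lower at B3LYP-D3(BJ)/def2-SVP and at ωB97M-V/def2-TZVP.

How often such an estimate holds was counted on some computed cases of the class; for further cases it may hold less often.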